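How far does the barrier of this step depend on the kind of calculation, and what do I allow for on a next step like it?

Start with the groups on the reacting atoms as drawn in `COC(OC)[C:8]#[N+:7][N-:4][C:3](C)=[O:6]>>COC(OC)[c:8]1[n:7][n:4][c:3](C)[o:6]1`: C8 carries a dimethoxymethyl group, which is a carbon with one hydrogen and two methoxy groups, and C3 carries a methyl group and the oxygen O6. As drawn, from left to right, this step is a ring closure of an N-acyl nitrile imine to a 1,3,4-oxadiazole.

Let us walk through the reactant, `COC([C:8]#[N+:7][N-:4][C:3](C)=[O:6])OC`, patiently. The reacting part is an open chain that runs C8, N7, N4, C3, O6. The molecule is neutral overall and has two formal charges: plus on N7 and minus on N4. C8 is joined to N7 by a triple bond, N7 to N4 by a single bond, N4 to C3 by a single bond, and C3 to O6 by a double bond.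

The two ends of that chain, C8 and O6, share no bond in the reactant, so the one bond that forms here is C8-O6, and it closes the chain on itself. Three bonds already present change their order. N4-C3 rises to a double bond. C3-O6 drops to a single bond. C8-N7 goes from the triple bond drawn to a double bond.

The product, `COC(OC)[c:8]1[n:7][n:4][c:3](C)[o:6]1`, is new in its five-membered ring, which holds one oxygen and two nitrogens and carries no formal charges. In it, C8 bears O6, N7 and the dimethoxymethyl group, and C3 bears O6, N4 and the methyl group.

Barriers from the reactant at its lowest located minimum, in electronic energy, in the gas phase, on geometries optimised at B3LYP-D3(BJ)/def2-SVP. From B3LYP-D3(BJ)/def2-SVP to ωB97M-V/def2-TZVP this step's barrier goes from 7.1 kcal/mol to 5.1 kcal/mol: by -2.0 kcal/mol. Eight of ten of the 97 steps of its class computed alike show a move between -2.3 kcal/mol and -1.4 kcal/mol, with a median of -1.6 kcal/mol: this step lies inside that span. Add the class's median to a barrier at B3LYP-D3(BJ)/def2-SVP: in eight of ten or more of these steps the sum lay within 0.7 kcal/mol of the barrier at ωB97M-V/def2-TZVP; on a next step of the class allow for as much. On this step itself 7.1 kcal/mol with the median added gives 5.5 kcal/mol, 0.4 kcal/mol from the 5.1 kcal/mol at ωB97M-V/def2-TZVP: within that allowance; taken as it is, the barrier at B3LYP-D3(BJ)/def2-SVP misses that at ωB97M-V/def2-TZVP by 2.0 kcal/mol; this step is one of the 97 steps counted.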